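In the reactant `[H]/N=[C-:5]/[N+:7](=[N:6]/C)/[CH:3]=N/[H]` the central atom N7 carries a formal positive charge and three substituents. One is the carbon C5, which bears the formal negative charge and is doubly bonded to an imine nitrogen with its hydrogen. The second is N6, drawn with a double bond to N7 and holding a methyl group. The third is C3, a carbon with one hydrogen that is itself doubly bonded to another imine nitrogen. The two formal charges thus sit on neighbouring atoms, C5 and N7, and C3 is attached to the positive one. In the product `[H]/N=[C:5](/[CH:3]=N/[H])\[N:7]=[N:6]\C` both formal charges are gone. C3 with its imine group now stands on C5, and N7 keeps only C5 and N6 as neighbours. Read from the drawings, the step is a shift of the imine-bearing carbon from nitrogen to the adjacent carbon: C5-C3 forms and C3-N7 breaks, while C5 and N7 stay bonded throughout. The methyl group on N6 and the two N-H bonds take no part in the bonds that are made or lost.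

The saddle point of this shift and the minima on both sides of it were optimised at B3LYP-D3(BJ)/def2-SVP, and every other level enters as a single point on those structures. Two things are open. How high is the barrier at the level of the geometries, and what do the other levels give for the same saddle point? As to convention, the level is B3LYP-D3(BJ)/def2-SVP in the gas phase and the energies are given in electronic energy, unless something else is named; a barrier is counted from the minimum at the reactant end of the path. For the migration of C3, the barrier in electronic energy above the minimum at the reactant end of the path in the gas phase, always with the saddle point and the minima on both sides as optimised at B3LYP-D3(BJ)/def2-SVP, comes to 26.1 kcal/mol at B3LYP-D3(BJ)/def2-SVP, 23.8 kcal/mol at M06-2X/def2-TZVP and 24.8 kcal/mol at ωB97M-V/def2-TZVP.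

What does the step release between its two minima? At the level of the geometries the calculation gives a reaction energy of -46.8 kcal/mol in electronic energy between the minima at the two ends of the path at B3LYP-D3(BJ)/def2-SVP in the gas phase. The single points of the second level yield a reaction energy of -53.0 kcal/mol in electronic energy between the minima at the two ends of the path at M06-2X/def2-TZVP//B3LYP-D3(BJ)/def2-SVP in the gas phase. The third level has a reaction energy of -55.5 kcal/mol in electronic energy between the minima at the two ends of the path at ωB97M-V/def2-TZVP//B3LYP-D3(BJ)/def2-SVP in the gas phase.

There remain the shifts of the barrier, in the same order of levels. Set against B3LYP-D3(BJ)/def2-SVP, M06-2X/def2-TZVP//B3LYP-D3(BJ)/def2-SVP lowers the barrier, counted from the minimum at the reactant end of the path, by 2.3 kcal/mol, both in electronic energy in the gas phase. Set against B3LYP-D3(BJ)/def2-SVP, ωB97M-V/def2-TZVP//B3LYP-D3(BJ)/def2-SVP lowers the barrier, counted from the minimum at the reactant end of the path, by 1.3 kcal/mol, both in electronic energy in the gas phase.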